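A: Here is the step: `COc1nc2cccnc2n1-c1ccc(N(c2nc3ccccc3[nH]2)[C:9](=[O:7])[O:1][C:8](C)(C)[CH3:2])cc1>>COc1nc2cccnc2n1-c1ccc(N(c2nc3ccccc3[nH]2)[C:9]([OH:7])=[O:1])cc1.C[C:8](C)=[CH2:2]`. O7-H2 has to form, while O1-C8 and C2-H2 have to break.
B: Which neighbouring bonds change as well?
A: As drawn, C9-O7 becomes a single bond, C9-O1 rises to a double bond and C8-C2 turns into a double bond. This is a loss of isobutene from a tert-butyl carbamate.
B: What sits on the reacting atoms?
A: C8 carries two methyl groups besides C2, and O1 joins it to C9. C9 also bears a nitrogen with two ring substituents. In the reactant H2 sits on C2, and O7 is the carbonyl oxygen on C9.
B: And on the right-hand side?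
A: C9 bears O7 with the former H2 on it, and O1 as its double-bonded oxygen. C8 and C2 are double-bonded in isobutene, a separate molecule, with the two methyl groups on C8.
B: So one hydrogen changes partners, from C2 to O7, in the same step in which O1-C8 breaks. Where does H2 stand at the saddle point, and how far apart are O1 and C8 there?
A: The computed structure shows lengths of 1.42 Å for O7-H2 and 2.26 Å for O1-C8 and 1.25 Å for C2-H2 at the saddle point.
B: What are the same bonds in the structures on either side?
A: The reactant has O1-C8 measuring 1.47 Å at the path's reactant end and a C2-H2 distance of 1.09 Å in the path's first minimum. The product has O7-H2 of length 0.98 Å at the product end.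
B: How much of each bond is there at the transition state?
A: Here, bond orders are Wiberg's, taken from GFN2-xTB. The saddle point has an O7-H2 bond order of 0.27 at the saddle point, an O1-C8 bond order of 0.16 and a C2-H2 bond order of 0.54.
B: And the bonds at C9 and between C8 and C2?
A: Those three come in with a C9-O7 bond order of 1.32, a C9-O1 bond order of 1.48 and a C8-C2 bond order of 1.37.
B: How high does the barrier lie, and what is the reaction energy?
A: The source of energies and geometries is the neural network potential OrbMol v2. The potential was built to copy ωB97M-V in def2-TZVPD. Each electronic energy carries a correction from a small network trained on similar steps at the potential's target DFT level. For the energies, the zero is the reactant-side minimum, with gas-phase free energy (298 K and 1 atm, Grimme's treatment of low modes). The step has a 35.6 kcal/mol barrier. The path started from one initial conformer.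
B: And the products?
A: They come with an 11.9 kcal/mol reaction energy from the first minimum to the last, where the products stay together as one complex. Not drawn is a hydrogen bond at all three points, from a hydrogen on nitrogen to O7. The thermal terms stem from the uncorrected potential.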